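How much does the barrier of this step change from one level of theory to another?

Begin with the ring in which the bonds change, and read it off the step as drawn: `CC(=O)[CH:9]=[N+:4]=[N-:7].CCC/[CH:5]=[CH:6]/C>>CCC[C@@H:5]1[C@H:9](C(C)=O)[N:4]=[N:7][C@H:6]1C`

At the saddle point the reacting atoms form a ring of five atoms: C9, N4, N7, C6 and C5. As drawn, from left to right, this step is a 1,3-dipolar cycloaddition of a diazo compound to an alkene. C9 carries a carbonyl group with a methyl group on it, and it is joined to N4, which is joined to N7. On the other partner, C5 bears a propyl chain and C6 bears a methyl group. Two bonds form, C9-C5 and N7-C6. C9-N4 drops to a single bond, and so does C5-C6. The saddle point is s-trans: the non-reacting carbonyl group on C9 has its oxygen on the side of its bond to C9 away from the double bond C9-N4.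

The saddle point and the minima on both sides were optimised at B3LYP-D3(BJ)/def2-SVP in gas phase. Every other level here is a single point on those geometries. That leaves three questions. How high is the barrier at the geometry's own level? What do the other levels give for the same structures? And how large is each shift?

For the energies, what follows is electronic energy at B3LYP-D3(BJ)/def2-SVP in the gas phase, with each barrier counted from the separated molecules, wherever nothing else is named. The step has a barrier that comes to 16.4 kcal/mol in electronic energy above the separated molecules at B3LYP-D3(BJ)/def2-SVP in the gas phase.

The first level on those geometries leaves out the dispersion term and keeps the basis set. It gives a barrier that comes to 25.2 kcal/mol in electronic energy above the separated molecules at B3LYP/def2-SVP//B3LYP-D3(BJ)/def2-SVP in the gas phase. The next two levels share one functional and differ in basis set. The first of this pair gives a barrier that comes to 18.4 kcal/mol in electronic energy above the separated molecules at M06-2X/6-31G(d)//B3LYP-D3(BJ)/def2-SVP in the gas phase. The second of the pair gives a barrier that comes to 22.6 kcal/mol in electronic energy above the separated molecules at M06-2X/def2-TZVP//B3LYP-D3(BJ)/def2-SVP in the gas phase. The last level, with a third functional, gives a barrier that comes to 20.1 kcal/mol in electronic energy above the separated molecules at ωB97X-D/6-311+G(d,p)//B3LYP-D3(BJ)/def2-SVP in the gas phase.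

Now look at the two ends of the step, with the ring of the product on one side and the two separate reactants on the other. The geometry's own level gives a reaction energy of -25.2 kcal/mol in electronic energy between the separate, relaxed molecules of the two sides at B3LYP-D3(BJ)/def2-SVP in the gas phase. With the dispersion term left out, the same geometries give a reaction energy of -17.0 kcal/mol in electronic energy between the separate, relaxed molecules of the two sides at B3LYP/def2-SVP//B3LYP-D3(BJ)/def2-SVP in the gas phase. The pair that shares a functional gives, for its first member, a reaction energy of -34.3 kcal/mol in electronic energy between the separate, relaxed molecules of the two sides at M06-2X/6-31G(d)//B3LYP-D3(BJ)/def2-SVP in the gas phase. Its second member gives a reaction energy of -26.9 kcal/mol in electronic energy between the separate, relaxed molecules of the two sides at M06-2X/def2-TZVP//B3LYP-D3(BJ)/def2-SVP in the gas phase. The last level gives a reaction energy of -31.3 kcal/mol in electronic energy between the separate, relaxed molecules of the two sides at ωB97X-D/6-311+G(d,p)//B3LYP-D3(BJ)/def2-SVP in the gas phase.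

Back to the barrier, and to the shifts in the same order. The dispersion term comes first. At B3LYP-D3(BJ)/def2-SVP, in electronic energy, the D3(BJ) dispersion term lowers the barrier, counted from the separated molecules, by 8.8 kcal/mol. Next stands the first member of the pair. From B3LYP-D3(BJ)/def2-SVP to M06-2X/6-31G(d)//B3LYP-D3(BJ)/def2-SVP the barrier, counted from the separated molecules, rises by 2.0 kcal/mol; both barriers are in electronic energy in the gas phase. Then comes its second member. From B3LYP-D3(BJ)/def2-SVP to M06-2X/def2-TZVP//B3LYP-D3(BJ)/def2-SVP the barrier, counted from the separated molecules, rises by 6.2 kcal/mol; both barriers are in electronic energy in the gas phase. One level remains. From B3LYP-D3(BJ)/def2-SVP to ωB97X-D/6-311+G(d,p)//B3LYP-D3(BJ)/def2-SVP the barrier, counted from the separated molecules, rises by 3.7 kcal/mol; both barriers are in electronic energy in the gas phase.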